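Note to self on one step, drawn with its labels: `C[S@:5](=[O:6])[S:8][CH2:1]C1CC1>>C[S:5][OH:6].C1CC1[CH:1]=[S:8]`.

On seeing these structures the forecaster pictured a single cyclic event in which O6 reaches for H1 across a ring of five atoms. As drawn, from left to right, this step is a syn elimination of a thiosulfinate over five centres, giving a thiocarbonyl compound and a sulfenic acid.

Reading the drawing first. S5 carries a methyl group, a double bond to O6 and a single bond to S8. S8 is bonded to C1, and C1 carries H1 and the cyclopropyl ring. On the right stand `C[S:5][OH:6]` and `[S:8]=[CH:1]C1CC1`. H1-O6 forms, while H1-C1 and S8-S5 break. C1-S8 rises to a double bond and S5-O6 drops to a single bond.

Now the reasoning toward a barrier. The forecaster reasoned that S8-S5 would give way more easily than the carbon-sulfur bond of a sulfoxide. It reasoned that the polarizable sulfur S8 would help as well. The cyclopropyl group should help slightly, with its bent bonds feeding the developing pi system at C1. The forecaster concluded that the barrier should come in below that of a sulfoxide elimination. The forecaster judged that the bonds lost would outweigh the bonds gained, so the step should cost energy. The hydrogen should be roughly shared between C1 and O6 at the transition state, with both distances stretched. The forecaster concluded that the transition state should be central.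

On to the calculation, beginning with the atom in transit. The reactant has H1-C1 measuring 1.10 Å at the reactant end of the path. Where does that bond stand at the saddle point? The optimised structure has H1-C1 measuring 1.36 Å at the transition state. The forecast of 1.38 Å for H1-C1 turned out 0.02 Å too long, which counts as a hit.

The oxygen side comes next, with H1-O6 measuring 1.23 Å. The forecast of 1.22 Å for H1-O6 turned out 0.01 Å too short, which counts as a hit. The sulfenic acid finishes with H1-O6 measuring 0.97 Å at the product end of the path.

What about the sulfur-sulfur link? The calculation has S8-S5 measuring 2.23 Å at the reactant end of the path, and then S8-S5 measuring 2.60 Å at the transition state.

The saddle point itself has a single imaginary frequency of 1286i cm-1. Which motions make up that mode? H1-O6 makes up 49% of the stretching of the three forming and breaking bonds in the imaginary mode, and H1-C1 makes up 51% of the stretching of the three forming and breaking bonds in the imaginary mode. For the third bond, S8-S5 makes up 0% of the stretching of the three forming and breaking bonds in the imaginary mode. The ring of five also has an angle H1-C1-S8-S5 of -2° at the transition state.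

Next, how far each bond has come. Bond orders are Wiberg bond orders in the IAO basis and charges are IAO charges, at B3LYP-D3(BJ)/def2-SVP. The two links to the hydrogen stand at H1-O6 with a bond order of 0.45 at the transition state and H1-C1 with a bond order of 0.44. The bond order of H1-C1 at the transition state, 0.44, and that of S8-S5, 0.41, are about the same. The two bonds that end up changing their order stand at C1-S8 with a bond order of 1.35 at the transition state and S5-O6 with a bond order of 1.10.

As percentages of the whole change, H1-O6 has made 51% of its change in bond order, and H1-C1 has made 53% of its change in bond order. At the transition state, H1-C1 and H1-O6 are about equally far along. The sulfur side has its own figure: S8-S5 has made 45% of its change in bond order at the transition state. On average the three forming and breaking bonds stand at 50% of their change in bond order. The blind forecast that the transition state would be central holds: the saddle point is central.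

Charges go in pairs, each atom in the reactant beside the same atom at the saddle point. For the hydrogen the pair is H1 with a charge of 0.15 e at the reactant end of the path and then H1 with a charge of 0.24 e at the transition state. For the oxygen the pair is O6 with a charge of -0.81 e at the reactant end of the path and then O6 with a charge of -0.65 e at the transition state. Its sulfur partner has S5 with a charge of 0.96 e at the reactant end of the path and then S5 with a charge of 0.69 e at the transition state. On the other side of the ring, the carbon has C1 with a charge of -0.30 e at the reactant end of the path and then C1 with a charge of -0.36 e at the transition state. The remaining sulfur has S8 with a charge of -0.12 e at the reactant end of the path and then S8 with a charge of -0.06 e at the transition state.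

Last come the energies. The setting, unless another is named: electronic energy, ωB97M-V/def2-TZVP//B3LYP-D3(BJ)/def2-SVP, the gas phase, with a barrier measured from the minimum at the reactant end of the path. For the step as a whole the calculation gives a reaction energy of 11.9 kcal/mol between the minima at the two ends of the path, in electronic energy at ωB97M-V/def2-TZVP//B3LYP-D3(BJ)/def2-SVP in the gas phase.

How high is the saddle point? The climb comes out as a barrier of 27.5 kcal/mol above the minimum at the reactant end of the path, in electronic energy at ωB97M-V/def2-TZVP//B3LYP-D3(BJ)/def2-SVP in the gas phase. The blind forecast of 27.0 kcal/mol for the barrier in electronic energy above the minimum at the reactant end of the path at ωB97M-V/def2-TZVP//B3LYP-D3(BJ)/def2-SVP in the gas phase turned out 0.5 kcal/mol too low, which counts as a hit.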